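`C[C:1]1=[CH:5][S:9][C@H:8]1C1OCCO1>>C/[C:1]([CH:5]=[S:9])=[CH:8]\C1OCCO1`

`C[C:1]1=[CH:5][S:9][C@H:8]1c1cccnc1>>C/[C:1]([CH:5]=[S:9])=[CH:8]\c1cccnc1`

The two reactions drawn here belong to one class: read from left to right, each is a four-electron ring opening of a 2H-thiete.

The single change between the two structures is the group on C8. The 1,3-dioxolan-2-yl member carries there a saturated five-membered ring with two oxygens, and both oxygens sit on the ring carbon attached to C8. The 3-pyridyl member carries a pyridine ring, attached through a ring carbon with one carbon between it and the ring nitrogen. Each starting molecule is built on a four-membered ring of S9, C5, C1 and C8, with sulfur between C5 and C8. C1 and C5 share the ring's double bond, C1 bears a methyl group, and C5 and C8 each bear one hydrogen. In both reactions one bond breaks, S9-C8, and the ring opens. In the same step, S9-C5 rises to a double bond, C1-C8 rises to a double bond, and C5-C1 drops to a single bond. The changed group sits directly on a reacting atom: C8 loses its bond to sulfur. Each product is an open chain, with sulfur as a terminal atom on C5, the methyl group still on C1, and the changed group still on C8.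

No structure is optimised anew for either level: the geometries are those of B3LYP-D3(BJ)/def2-SVP; the numbers compared are electronic energies in the gas phase; a gap is called only where it is larger than 1.0 kcal/mol; for either member a barrier is the height above the reactant at its lowest located minimum.

At B3LYP-D3(BJ)/def2-SVP one finds a barrier of 24.5 kcal/mol for the 1,3-dioxolan-2-yl member and of 19.2 kcal/mol for the 3-pyridyl member; the gap is 5.3 kcal/mol, and the lower barrier is the 3-pyridyl member's.

At B3LYP-D3(BJ)/def2-TZVP the calculation gives 25.0 kcal/mol for the 1,3-dioxolan-2-yl member and 18.8 kcal/mol for the 3-pyridyl member: the two lie 6.2 kcal/mol apart, and the 3-pyridyl member has the lower barrier.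

The change from B3LYP-D3(BJ)/def2-SVP to B3LYP-D3(BJ)/def2-TZVP moves the 1,3-dioxolan-2-yl member's barrier by +0.5 kcal/mol and the 3-pyridyl member's by -0.4 kcal/mol; taken as the 3-pyridyl member's barrier less the 1,3-dioxolan-2-yl member's, the gap is -5.3 kcal/mol at B3LYP-D3(BJ)/def2-SVP and -6.2 kcal/mol at B3LYP-D3(BJ)/def2-TZVP, a move of 0.9 kcal/mol.

For the 54 pairs counted in this class, which 45 reactions make up, the median size of a barrier's move is 0.3 kcal/mol, that of a gap's move 0.3 kcal/mol; 0.6 kcal/mol or less is the move of eight gaps in ten; the order that is called at B3LYP-D3(BJ)/def2-SVP, in 37 pairs, stands at B3LYP-D3(BJ)/def2-TZVP in 34, is turned round in none and is too close to call in 3; this pair is among those counted.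

Turning to a further pair of the class, the gap at B3LYP-D3(BJ)/def2-SVP carries over to B3LYP-D3(BJ)/def2-TZVP as it is, within 0.6 kcal/mol in eight cases of ten; a barrier by itself moves by 0.3 kcal/mol in the median, no further than a gap (0.3 kcal/mol); the 0.6 kcal/mol comes from the spread of the gaps' moves and says nothing of the error of either level.

This pair's own move of the gap, 0.9 kcal/mol, lies beyond the 0.6 kcal/mol that covers eight cases of ten; and the order stands: the lower barrier is the 3-pyridyl member's at B3LYP-D3(BJ)/def2-SVP and at B3LYP-D3(BJ)/def2-TZVP.

How often such an estimate holds was counted on some computed cases of the class; for further cases it may hold less often.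

On the same geometries the more reliable ωB97M-V/def2-TZVP gives barriers of 31.0 kcal/mol for the 1,3-dioxolan-2-yl member and 26.5 kcal/mol for the 3-pyridyl member.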